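`Cl[C:9]1=[CH:1][CH:7]=[CH:3]C1.CCC(=O)/[CH:5]=[CH:8]\C`

Two new bonds, C9-C8 and C3-C5, have to be made in the step `Cl[C:9]1=[CH:1][CH:7]=[CH:3]C1.CCC(=O)/[CH:5]=[CH:8]\C>>CCC(=O)[C@@H:5]1[C@H:3]2C[C@:9](Cl)([CH:1]=[CH:7]2)[C@@H:8]1C`. No bond breaks as drawn. C9-C1, C7-C3 and C8-C5 each drop to a single bond, and C1-C7 rises to a double bond. The chlorine stays on C9, the propanoyl group on C5 and the methyl group on C8. The ring carbon that links C9 and C3 keeps both of its bonds to them.

The step drawn here, read from left to right, is a Diels-Alder reaction.

At the transition state the reacting atoms form a ring of six atoms, and its shape is endo. How high is that saddle point? And how many numbers can honestly be called its barrier?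

One convention comes ahead of any energy: unless the sentence names something else, read every energy as electronic energy at ωB97M-V/def2-TZVP on geometries from B3LYP-D3(BJ)/def2-SVP in the gas phase and every barrier as measured from the separated molecules. Counted this way, the saddle point carries a barrier of 14.8 kcal/mol in electronic energy above the separated molecules at ωB97M-V/def2-TZVP//B3LYP-D3(BJ)/def2-SVP in the gas phase.

What happens when vibrations enter? With zero-point energy included, the calculation places the saddle point at a barrier of 17.0 kcal/mol in electronic energy with zero-point energy above the separated molecules at ωB97M-V/def2-TZVP//B3LYP-D3(BJ)/def2-SVP in the gas phase.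

The enthalpy of activation is the enthalpy difference between the saddle point and the starting point, with vibrational and thermal terms included. For this step it comes out as a barrier of 16.2 kcal/mol in enthalpy above the separated molecules at ωB97M-V/def2-TZVP//B3LYP-D3(BJ)/def2-SVP in the gas phase.

Free energy asks for further choices. The harmonic treatment yields a barrier of 30.8 kcal/mol in free energy (harmonic, 1 atm) above the separated molecules at ωB97M-V/def2-TZVP//B3LYP-D3(BJ)/def2-SVP in the gas phase. Handling the low modes after Grimme brings a barrier of 31.3 kcal/mol in free energy (low modes after Grimme, 1 atm) above the separated molecules at ωB97M-V/def2-TZVP//B3LYP-D3(BJ)/def2-SVP in the gas phase.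

What does the standard state do? With those low modes, the other standard state brings a barrier of 29.5 kcal/mol in free energy (low modes after Grimme, 1 M) above the separated molecules at ωB97M-V/def2-TZVP//B3LYP-D3(BJ)/def2-SVP in the gas phase. The harmonic treatment at that standard state yields a barrier of 28.9 kcal/mol in free energy (harmonic, 1 M) above the separated molecules at ωB97M-V/def2-TZVP//B3LYP-D3(BJ)/def2-SVP in the gas phase.

From where should the count begin? The two partners also form a complex, and this minimum at the reactant end of the path offers a second zero. From there the saddle point carries a barrier of 19.6 kcal/mol in electronic energy above the complex of the two partners at ωB97M-V/def2-TZVP//B3LYP-D3(BJ)/def2-SVP in the gas phase. In free energy, the same zero gives a barrier of 22.6 kcal/mol in free energy (low modes after Grimme, 1 atm) above the complex of the two partners at ωB97M-V/def2-TZVP//B3LYP-D3(BJ)/def2-SVP in the gas phase.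

How far apart do the two zeros lie for the level that supplied the geometries? Counted from the complex of the two partners the barrier in electronic energy at B3LYP-D3(BJ)/def2-SVP in the gas phase is 6.6 kcal/mol higher than counted from the separated molecules. Keep basis-set superposition in mind: with a double-zeta basis, partners that sit close use each other's basis functions, so the complex and the saddle point both come out a few kcal/mol too low relative to the separated molecules.

Where does the step lead? The new ring system `CCC(=O)[C@@H]1[C@@H]2C=C[C@@](Cl)(C2)[C@@H]1C` stands at the far end of the path.

The path has a reaction energy of -18.0 kcal/mol in electronic energy between the minima at the two ends of the path at B3LYP-D3(BJ)/def2-SVP in the gas phase.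

The step has a reaction energy of -23.8 kcal/mol in electronic energy between the minima at the two ends of the path at ωB97M-V/def2-TZVP//B3LYP-D3(BJ)/def2-SVP in the gas phase.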